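`c1ccc([C:4]#[N+:5][CH2-:3])cc1.Fc1ccccc1[C:2]#[CH:6]>>Fc1ccccc1[C:2]1=[CH:6][CH2:3][N:5]=[C:4]1c1ccccc1`

`[CH:4]#[N+:5][CH2-:3].Fc1ccccc1[C:2]#[CH:6]>>Fc1ccccc1[C:2]1=[CH:6][CH2:3][N:5]=[CH:4]1`

The two reactions drawn here belong to one class: read from left to right, each is a 1,3-dipolar cycloaddition of a nitrile ylide to an alkyne.

The single change between the two structures is the group on C4 of the nitrile ylide: a phenyl ring in the phenyl member, a hydrogen atom in the hydrogen member. C4 is itself a reacting atom, one that gains a bond. In each ylide, C4 is triply bonded to N5, which carries a formal positive charge, and N5 is singly bonded to the methylene carbon C3, which carries a formal negative charge. The partner in both members is the same terminal alkyne: C2 bears a benzene ring with a fluorine atom on the ring carbon next to the point of attachment, and C6 bears one hydrogen atom. Two bonds form in each reaction, C4-C2 and C3-C6, and none is drawn as breaking. These new bonds join the two ends of the ylide to the two alkyne carbons. The C2-C6 triple bond of the alkyne appears as a double bond in the product. Each product holds a five-membered ring made up of C2, C6, C3, N5 and C4, with one carbon-carbon and one carbon-nitrogen double bond and a methylene group at C3. The fluorinated ring stays on C2, and C4 keeps its group.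

A gap is called only where it is larger than 1.0 kcal/mol; the numbers compared are electronic energies in the gas phase; both levels are asked on one set of geometries, optimised at B3LYP-D3(BJ)/def2-SVP; both members' barriers are counted from the separated molecules. At M06-2X/def2-TZVP the calculation gives 6.1 kcal/mol for the phenyl member and 8.7 kcal/mol for the hydrogen member; the phenyl member's is the lower by 2.6 kcal/mol. At ωB97M-V/def2-TZVP the barrier is 6.2 kcal/mol for the phenyl member and 8.3 kcal/mol for the hydrogen member; between the two lies a gap of 2.1 kcal/mol, the phenyl member being the lower. The phenyl member's barrier moves by +0.1 kcal/mol from M06-2X/def2-TZVP to ωB97M-V/def2-TZVP, the hydrogen member's by -0.4 kcal/mol; the gap, the hydrogen member's barrier less the phenyl member's, goes from +2.6 kcal/mol to +2.1 kcal/mol: a move of 0.5 kcal/mol. Among 173 counted pairs that 185 reactions of the class form, a single barrier moves by a median of 0.4 kcal/mol, the gap of a pair by a median of 0.2 kcal/mol, signs left aside; eight of ten gaps keep within 0.3 kcal/mol; 101 of the pairs have a gap that is called at M06-2X/def2-TZVP: at ωB97M-V/def2-TZVP the order is kept in 97 of these, turned round in none and too close to call in 4; this pair is one of those counted. As for a further pair of this class, the gap at M06-2X/def2-TZVP carries over to ωB97M-V/def2-TZVP as it is, within 0.3 kcal/mol in eight cases of ten; against a gap's 0.2 kcal/mol, a barrier's own median move is 0.4 kcal/mol: twice as much or more; these numbers are on the change of level alone, not on how true either level is. Here the gap moves by 0.5 kcal/mol and so lies beyond the 0.3 kcal/mol that eight of ten keep; the phenyl member has the lower barrier at M06-2X/def2-TZVP and at ωB97M-V/def2-TZVP alike: the order holds.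

How often such an estimate holds was counted on some computed cases of the class; for further cases it may hold less often.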